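Which bonds change in the step `C[N+:8](=[CH2:3])[N-:4]C(=O)C(F)(F)F.FC(F)(F)[C:7]#[CH:5]>>C[N:8]1[CH2:3][CH:5]=[C:7](C(F)(F)F)[N:4]1C(=O)C(F)(F)F`, what sits at the reacting atoms, and what barrier does the calculation give for it?

Two bonds have to be made, C3-C5 and N4-C7. Of the bonds already there, C3-N8 drops to a single bond and C5-C7 drops from a triple to a double bond. The step drawn here, read from left to right, is a 1,3-dipolar cycloaddition of an azomethine imine to an alkyne.

The azomethine imine `[CH2:3]=[N+:8](C)[N-:4]C(=O)C(F)(F)F` carries its formal positive charge on N8, which holds a methyl group, the double bond to the methylene carbon C3 and a single bond to N4. N4 carries the formal negative charge and a trifluoroacetyl group, whose carbonyl carbon is bonded directly to it. The alkyne `[CH:5]#[C:7]C(F)(F)F` is terminal: C5 bears one hydrogen, and C7 bears a trifluoromethyl group. The reacting ends of the azomethine imine are C3 and N4, with N8 between them, and those of the alkyne are the adjacent atoms C5 and C7. The methylene carbon C3 pairs with the hydrogen-bearing C5, and the acylated nitrogen N4 pairs with C7, the carbon holding the trifluoromethyl group. In the product `C[N:8]1[CH2:3][CH:5]=[C:7](C(F)(F)F)[N:4]1C(=O)C(F)(F)F` the atoms N8, C3, C5, C7 and N4 make up a five-membered ring, drawn with no formal charge on any atom.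

A barrier is counted from the separated molecules; a solvent model enters by single points alone, on the geometries optimised in the gas phase; every barrier here is an electronic energy at B3LYP-D3(BJ)/def2-SVP. This step's barrier stands at 7.9 kcal/mol in the gas phase and at 8.8 kcal/mol in a conductor-like polarizable continuum model of toluene, and the shift is +0.9 kcal/mol. Taking the 187 counted steps of the class together, this change of medium moves the barrier by +1.7 kcal/mol in the median; +1.0 kcal/mol to +3.0 kcal/mol covers eight of ten steps; this step, itself counted, lies below that span. Should a further step of the class come up, add 1.7 kcal/mol to the value in the gas phase, and the result estimates that step's barrier in the conductor-like model of toluene, the margin being 1.3 kcal/mol, the farthest that the span runs from its median; what the margin covers is the shift's spread among the counted steps, not a model's error; with 1.3 kcal/mol of margin on 1.7 kcal/mol, eight cases of ten share the sign of the shift, while its size runs from +1.0 kcal/mol to +3.0 kcal/mol. Taking this step as the case, 7.9 kcal/mol plus 1.7 kcal/mol is 9.6 kcal/mol; computed in the conductor-like model of toluene, the barrier is 8.8 kcal/mol; the two lie 0.8 kcal/mol apart, inside the margin; with nothing added the gap would be 0.9 kcal/mol; a step past the span's end nearer the median may still be inside the margin, which goes by the longer side.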